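The case under discussion is a single step, `Cl[Si:8]Cl.CC(C)(C)[SiH:5](C)C>>CC(C)(C)[Si:5](C)(C)[SiH:8](Cl)Cl`. As drawn, Si8 carries two chlorine atoms and has no other neighbour, whereas Si5 carries a tert-butyl group, two methyl groups and H5. As drawn, from left to right, this step is an insertion of a silylene into the Si-H bond of a hydrosilane. Three bonds change: Si8-Si5 forms, Si8-H5 forms and Si5-H5 breaks. Si8 therefore has two neighbours on the left of the arrow and four on the right, namely both chlorine atoms, Si5 and the former H5. Si5 has four neighbours on each side: the tert-butyl group and the two methyl groups stay on it, and Si8 takes the position that H5 holds in the reactant.

The saddle point and the minima on both sides were optimised at B3LYP-D3(BJ)/def2-SVP in the gas phase, which makes this the geometry's own level. Each further level discussed below is a single point on those structures. Two questions are open. How high is the barrier of this step, and what does its reaction energy come to? How far do these numbers differ from level to level while the structures stay as they are?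

Unless the sentence names something else, read every energy as electronic energy at B3LYP-D3(BJ)/def2-SVP in the gas phase and every barrier as measured from the separated molecules. For the saddle point, the calculation arrives at a barrier that comes to 9.9 kcal/mol above the separated molecules, in electronic energy at B3LYP-D3(BJ)/def2-SVP in the gas phase. For the overall step, the optimised minima give a reaction energy that comes to -38.3 kcal/mol between the separate, relaxed molecules of the two sides, in electronic energy at B3LYP-D3(BJ)/def2-SVP in the gas phase.

The first single point keeps the functional of the structures and takes another basis set. Here the saddle point comes out with a barrier that comes to 10.6 kcal/mol above the separated molecules, in electronic energy at B3LYP-D3(BJ)/def2-TZVP//B3LYP-D3(BJ)/def2-SVP in the gas phase. The overall step has a reaction energy that comes to -35.3 kcal/mol between the separate, relaxed molecules of the two sides, in electronic energy at B3LYP-D3(BJ)/def2-TZVP//B3LYP-D3(BJ)/def2-SVP in the gas phase. With B3LYP-D3(BJ)/def2-SVP as the reference, B3LYP-D3(BJ)/def2-TZVP//B3LYP-D3(BJ)/def2-SVP moves the barrier, counted from the separated molecules, by no more than 0.7 kcal/mol, in electronic energy in the gas phase: the two values count as about the same.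

The second single point keeps that basis set and takes another functional. The saddle point now carries a barrier that comes to 4.4 kcal/mol above the separated molecules, in electronic energy at PBE0-D3(BJ)/def2-TZVP//B3LYP-D3(BJ)/def2-SVP in the gas phase. For the overall step, the entry is a reaction energy that comes to -40.4 kcal/mol between the separate, relaxed molecules of the two sides, in electronic energy at PBE0-D3(BJ)/def2-TZVP//B3LYP-D3(BJ)/def2-SVP in the gas phase. With B3LYP-D3(BJ)/def2-SVP as the reference, PBE0-D3(BJ)/def2-TZVP//B3LYP-D3(BJ)/def2-SVP gives a barrier, counted from the separated molecules, that is 5.5 kcal/mol lower, in electronic energy in the gas phase.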